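`O=C1CC[N+:1](=[CH2:5])[N-:7]1.COC[C:8]#[CH:6]>>COC[C:8]1=[CH:6][CH2:5][N:1]2CCC(=O)[N:7]21`

`O=C1CC[N+:1](=[CH2:5])[N-:7]1.CS[C:8]#[CH:6]>>CS[C:8]1=[CH:6][CH2:5][N:1]2CCC(=O)[N:7]21`

The pair shown is made of two reactions of a single class: each time, from left to right as drawn, a 1,3-dipolar cycloaddition of an azomethine imine to an alkyne.

Both reactions start from one molecule, `[CH2:5]=[N+:1]1CCC(=O)[N-:7]1`: a five-membered ring with N1 and N7 side by side. N7 is negatively charged and bonded to the ring carbonyl carbon; N1 is positively charged and double-bonded to the exocyclic methylene carbon C5. Its partner is an alkyne with a triple bond C6-C8, where C6 carries a hydrogen and C8 carries the group that varies: `C#CCOC` in the methoxymethyl member, `C#CSC` in the methylthio member.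

The right-hand side of each reaction is one neutral molecule. Two bonds form, C5-C6 and N7-C8. C5-N1 drops to a single bond, and C6-C8, triple on the left, is double on the right. The formal charges on N1 and N7 are gone. The product has two five-membered rings sharing a nitrogen-nitrogen bond.

The one changed group sits on C8, an atom whose bonds change, and it is there on both sides. In the methoxymethyl member, C8 carries a methylene carbon, with the oxygen one atom out from it. In the methylthio member, sulfur sits directly on C8. On the right-hand side, C8 is also bonded to N7 and double-bonded to C6.

A reaction energy is, for both members, the difference between the separate, relaxed molecules of the two sides, left-hand side subtracted from right-hand side; a difference of 1.0 kcal/mol or less is too close to call; above that, the lower reaction energy is the more negative or less positive one; only the level changes; the reaction energies stay electronic and in the gas phase; at neither level is a structure relaxed again: reactants and products stand as optimised at B3LYP-D3(BJ)/def2-SVP.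

The reaction energies at M06-2X/def2-TZVP are -57.2 kcal/mol (the methoxymethyl member) and -55.2 kcal/mol (the methylthio member): the methoxymethyl member is lower in reaction energy by 2.0 kcal/mol.

For the reaction energy at ωB97M-V/def2-TZVP the calculation returns -60.5 kcal/mol for the methoxymethyl member and -58.8 kcal/mol for the methylthio member: a difference of 1.7 kcal/mol, and the methoxymethyl member lies lower.

The methylthio member's reaction energy less the methoxymethyl member's equals the energy of an exchange on paper, in which the methylthio member's reaction runs forwards and the methoxymethyl member's backwards.

Between M06-2X/def2-TZVP and ωB97M-V/def2-TZVP the shifts in reaction energy are -3.3 kcal/mol for the methoxymethyl member, -3.6 kcal/mol for the methylthio member; the difference between the two changes by 0.3 kcal/mol, from +2.0 kcal/mol to +1.7 kcal/mol.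

From 257 reactions of this class 263 pairs were formed and counted: a pair's difference changes by a median of 0.3 kcal/mol, against 3.2 kcal/mol for a reaction energy alone, both as sizes; in eight pairs out of ten the change is 0.6 kcal/mol or less; ranking is possible at M06-2X/def2-TZVP for 212 pairs: at ωB97M-V/def2-TZVP the ranking comes out the same in 202, opposite in none, too close to call in 10; this pair was itself counted for the class.

Given a further pair from this class, carry the difference at M06-2X/def2-TZVP over unchanged; eight times out of ten the difference at ωB97M-V/def2-TZVP lies within 0.6 kcal/mol of that; in 202 of the 212 ranked pairs the lower member stays the same; for a single reaction energy the median shift is 3.2 kcal/mol: at least twice a difference's 0.3 kcal/mol; what is measured is the change of level, not the error of either level.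

In this pair the difference changes by 0.3 kcal/mol, within the rule's 0.6 kcal/mol; at M06-2X/def2-TZVP as at ωB97M-V/def2-TZVP, the lower reaction energy belongs to the methoxymethyl member.

How often such an estimate holds was counted on some computed cases of the class; for further cases it may hold less often.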